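This step, `C[C:4]1(C)N=C[O:6][CH2:7]1>>C[CH:4](C)/N=C\[O+:6]=[CH-:7]`, has one bond to make, C4-H7, and two to break, C7-H7 and C4-C7. By its class are meant the steps of two public data sets, computed anew, that share its pattern of bonds formed, broken and changed in order between the same elements. The reactant, `C[C:4]1(C)[CH2:7][O:6]C=N1`, is a five-membered ring that holds C4, C7, O6, one nitrogen and one unlabelled carbon. The unlabelled carbon stands between O6 and the nitrogen, carries one hydrogen and is joined to the nitrogen by the one double bond of the ring. C4 is bonded to the nitrogen and to C7, bears two methyl groups and carries no hydrogen. C7 is a methylene carbon, bonded to C4 and to O6, with H7 as one of its two hydrogens. O6 links C7 to the unlabelled carbon. The two bonds that break, C7-H7 and C4-C7, both end at C7. C4-C7 is a ring bond, so the ring opens. H7 stays in the molecule: it leaves C7 and becomes bonded to C4, the carbon that C7 loses as a neighbour. C7-O6 rises to a double bond. At the saddle point C4, C7 and H7 form a three-membered ring, and C7-O6 lies outside it. The product, `[CH-:7]=[O+:6]/C=N\[CH:4](C)C`, is an open chain. C4 now bears the former H7, the two methyl groups and the nitrogen, which makes it the attached carbon of an isopropyl group on nitrogen. C7 stands at the end of the chain with a single hydrogen and a formal negative charge, and O6 bears a formal positive charge. Geometries from B3LYP-D3(BJ)/def2-SVP; on them electronic energies in the gas phase, barriers from the minimum at the reactant end of the path. At M06-2X/def2-TZVP this step's barrier is 88.3 kcal/mol, at ωB97M-V/def2-TZVP 88.5 kcal/mol: a move by +0.2 kcal/mol. That move has a median of -0.8 kcal/mol in its class (223 steps computed alike) and runs from -2.2 kcal/mol to -0.2 kcal/mol in eight of ten: this step lies over the upper end of that span. What to allow for on a next step of this class computed alike: 1.4 kcal/mol around the barrier at M06-2X/def2-TZVP with the class's median added, as in eight of ten or more of these steps. This step's own sum, 87.5 kcal/mol, misses its barrier at ωB97M-V/def2-TZVP by 1.0 kcal/mol: within the allowance; that allowance is the span's longer side: a step can lie beyond the nearer end of the span and within the allowance; with nothing added the two barriers lie 0.2 kcal/mol apart; this step is one of the 223 steps counted.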